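`C[N-:7][N+:1]#[C:9]C(F)(F)F.C[C:4](C=O)=[CH2:6]`

A trifluoromethyl group stands on C9 and a methyl group on N7 of `C[N-:7][N+:1]#[C:9]C(F)(F)F`; a methyl group and a formyl group share C4 of `C[C:4](C=O)=[CH2:6]`, and C6, the other end of its carbon-carbon double bond, is a methylene end. The product side shows `C[N:7]1[N:1]=[C:9](C(F)(F)F)[C@@:4](C)(C=O)[CH2:6]1`. The step drawn here, read from left to right, is a 1,3-dipolar cycloaddition of a nitrile imine to an alkene. In the nitrile imine, N7 carries the formal negative charge and is bonded to N1, which carries the formal positive charge and is triply bonded to C9. The aldehyde joins C4 to C6 by a double bond. The product carries neither formal charge, and its ring has five atoms: N7, N1, C9, C4 and C6. Two bonds are new: C9-C4 forms between the nitrile carbon of one molecule and the substituted alkene carbon of the other, and N7-C6 forms between the methylated nitrogen and the methylene end. No bond between labelled atoms is lost outright. C4-C6 drops to a single bond, and C9-N1 drops to a double bond. C4 has four carbon neighbours in the product, namely the methyl carbon, the formyl carbon, C9 and C6, and it is drawn as a stereocentre. The geometries come from B3LYP-D3(BJ)/def2-SVP and stay the same at both levels; a reaction energy is the difference between the separate, relaxed molecules of the two sides; electronic energies in the gas phase are used throughout. At B3LYP/def2-SVP this step's reaction energy is -56.7 kcal/mol; at B3LYP-D3(BJ)/def2-SVP it is -64.9 kcal/mol; the shift is -8.2 kcal/mol. For this class (323 counted steps), the median shift is -7.1 kcal/mol, with eight of ten between -9.2 kcal/mol and -5.6 kcal/mol; this step, one of those counted, lies inside that span. As to a further step of the class, the estimate of the reaction energy at B3LYP-D3(BJ)/def2-SVP is the value at B3LYP/def2-SVP less 7.1 kcal/mol, allowing 2.1 kcal/mol, that span's farthest reach from its median; such a margin covers the move from one level to the other and says nothing of the error left at the second. Worked on this step, -56.7 kcal/mol less 7.1 kcal/mol makes -63.8 kcal/mol, against -64.9 kcal/mol at B3LYP-D3(BJ)/def2-SVP, a gap of 1.1 kcal/mol, inside the margin.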